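The structures: `C(c1ccccc1)(c1ccccc1)=C1CNCC([C@]([NH2+:9]CCC)([O-:2])OCC(F)(F)F)=C1.c1[nH:7][c:1](=[O:3])ccc1>>C(C[NH:9][C@]([OH:2])(C1=CC(CNC1)=C(c1ccccc1)c1ccccc1)OCC(F)(F)F)C.c1[c:1]([n:7]ccc1)[OH:3]`.

The forecaster pictured the pyridone as a two-point shuttle. I read the drawing myself. N9 bears H9 and a positive charge. O2 bears a negative charge. Both sit on the same carbon, which also holds the trifluoroethoxy group. In the pyridone, N7 bears H7 and C1 bears the carbonyl oxygen O3. In the products, O2 bears the former H7 and O3 bears the former H9. Two bonds break, N9-H9 and N7-H7. Two bonds form, O2-H7 and H9-O3. In kind, the step is a proton relay via 2-pyridone that turns a zwitterionic tetrahedral adduct into the neutral form.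

Now the forecaster's argument. The forecaster reasoned that separated charges on nearby atoms would be very unfavourable in the gas phase. It reasoned that neutralising them should be strongly downhill. The forecaster assumed the partners would be held by short contacts. It expected the main cost to be tightening the ring of those contacts and adjusting the geometry at the ammonium nitrogen. It expected no outright bond breaking in that cost. The forecaster judged the barrier from that cost.

A downhill step should have an early saddle point, so H9 should remain closer to N9 than to O3. The forecaster argued that the contact of H9 with O3 would be strong. It reasoned that O3 should grow more basic as H7 left. H9 should therefore be stretched from its normal length. It guessed one barrier and one length for each of the two bonds to H9.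

I leave the reasoning here and turn to the calculation. The origin of both geometries and energies is OrbMol v2 (a neural network potential). The zero is the starting minimum, in gas-phase electronic energy; at the reactant end the molecules form one complex.

How high is the step? The climb comes out as a barrier of 4.9 kcal/mol. The blind guess of 2.5 kcal/mol for the barrier ended up 2.4 kcal/mol too low. The start is one located arrangement of the partners, in one conformer, which need not be the lowest.

Next comes a reaction energy of -3.2 kcal/mol between the path's two minima, with the products still together as one complex.

Now the bonds. Wiberg bond orders stem from GFN2-xTB.

I take H7 now. The reactant has an N7-H7 distance of 1.05 Å at the path's start, and the saddle point has N7-H7 of length 1.36 Å in the transition state. On the other side of H7, the product has O2-H7 at 0.99 Å in the path's last minimum, and the saddle point has an O2-H7 separation of 1.15 Å at the saddle. The bond orders on H7 pair N7-H7 with a bond order of 0.36 with O2-H7 with a bond order of 0.51.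

I turn to H9 and the pyridone carbonyl. The bond orders there give N9-H9 with a bond order of 0.69, H9-O3 with a bond order of 0.19 and O3-C1 with a bond order of 1.39.

I commit to the lengths around H9, one bond at a time. The reactant has N9-H9 measuring 1.05 Å at the start of the path, and the saddle point has N9-H9 of length 1.10 Å at the transition state. The guess of 1.17 Å for N9-H9 turned out 0.07 Å too long.

One bond remains. The product has H9-O3 measuring 0.99 Å at the path's end, and the saddle point has H9-O3 measuring 1.49 Å at the transition state. The forecast of 1.36 Å for H9-O3 ended up 0.13 Å too short. The potential imitates ωB97M-V in def2-TZVPD. To agree with DFT on steps of this kind, the energy of the saddle point was lowered by three tenths of a kcal/mol. Zero-point energy is left out of the electronic energies, while a hydrogen moves in this step.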